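`Cl/[CH:2]=[CH:5]/[CH:6]=[CH2:1].O=C1C=CC(=O)[CH:7]=[C:4]1Br`

Six carbon atoms, C1, C6, C5, C2, C4 and C7, make up the ring of reacting atoms at the saddle point, and every bond that changes lies in it. Four of them come from the chlorinated diene `Cl/[CH:2]=[CH:5]/[CH:6]=[CH2:1]`, in which C2 bears the chlorine and C1 is the methylene end. The other two, C7 and C4, belong to one ring double bond of the bromoquinone `O=C1C=CC(=O)[CH:7]=[C:4]1Br`, where C4 carries the bromine and C7 a hydrogen. In the product `O=C1C=CC(=O)[C@H:7]2[CH2:1][CH:6]=[CH:5][C@@H:2](Cl)[C@@:4]12Br` C1-C7 and C2-C4 are new bonds. C6-C5 rises to a double bond. C1-C6, C5-C2 and C7-C4 each drop to a single bond. The second double bond of the quinone and both carbonyl groups are drawn the same on the two sides. The approach of the partners at the saddle point is endo.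

The saddle point and the minima on both sides were optimised at B3LYP-D3(BJ)/def2-SVP, and each other level is a single point on those geometries. How high is the barrier at the level of the geometries, and what do the other levels give for the same structures? As a convention, energies are given in electronic energy at B3LYP-D3(BJ)/def2-SVP in the gas phase, unless something else is named, and a barrier is counted from the separated molecules.

For the addition the optimising level yields a 5.8 kcal/mol barrier in electronic energy above the separated molecules at B3LYP-D3(BJ)/def2-SVP in the gas phase. Keeping the name of the method and exchanging the basis set leads to a 10.1 kcal/mol barrier in electronic energy above the separated molecules at B3LYP-D3(BJ)/def2-TZVP//B3LYP-D3(BJ)/def2-SVP in the gas phase. The next level in the series returns a 12.9 kcal/mol barrier in electronic energy above the separated molecules at M06-2X/def2-TZVP//B3LYP-D3(BJ)/def2-SVP in the gas phase. The remaining pair of levels begins with a 3.5 kcal/mol barrier in electronic energy above the separated molecules at PBE0-D3(BJ)/def2-SVP//B3LYP-D3(BJ)/def2-SVP in the gas phase. Its companion assigns the step a 7.0 kcal/mol barrier in electronic energy above the separated molecules at PBE0-D3(BJ)/def2-TZVP//B3LYP-D3(BJ)/def2-SVP in the gas phase.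

The reaction energies form a separate series. The calculation finds a reaction energy of -42.3 kcal/mol in electronic energy between the separate, relaxed molecules of the two sides at B3LYP-D3(BJ)/def2-SVP in the gas phase. Then comes a reaction energy of -32.6 kcal/mol in electronic energy between the separate, relaxed molecules of the two sides at B3LYP-D3(BJ)/def2-TZVP//B3LYP-D3(BJ)/def2-SVP in the gas phase. The third entry is a reaction energy of -38.9 kcal/mol in electronic energy between the separate, relaxed molecules of the two sides at M06-2X/def2-TZVP//B3LYP-D3(BJ)/def2-SVP in the gas phase. The fourth is a reaction energy of -51.4 kcal/mol in electronic energy between the separate, relaxed molecules of the two sides at PBE0-D3(BJ)/def2-SVP//B3LYP-D3(BJ)/def2-SVP in the gas phase. The series closes with a reaction energy of -42.2 kcal/mol in electronic energy between the separate, relaxed molecules of the two sides at PBE0-D3(BJ)/def2-TZVP//B3LYP-D3(BJ)/def2-SVP in the gas phase.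

How does each barrier stand against that of the optimising level? Set against B3LYP-D3(BJ)/def2-SVP, B3LYP-D3(BJ)/def2-TZVP//B3LYP-D3(BJ)/def2-SVP raises the barrier, counted from the separated molecules, by 4.2 kcal/mol, both in electronic energy in the gas phase. Set against B3LYP-D3(BJ)/def2-SVP, M06-2X/def2-TZVP//B3LYP-D3(BJ)/def2-SVP raises the barrier, counted from the separated molecules, by 7.0 kcal/mol, both in electronic energy in the gas phase. Set against B3LYP-D3(BJ)/def2-SVP, PBE0-D3(BJ)/def2-SVP//B3LYP-D3(BJ)/def2-SVP lowers the barrier, counted from the separated molecules, by 2.4 kcal/mol, both in electronic energy in the gas phase. Set against B3LYP-D3(BJ)/def2-SVP, PBE0-D3(BJ)/def2-TZVP//B3LYP-D3(BJ)/def2-SVP raises the barrier, counted from the separated molecules, by 1.2 kcal/mol, both in electronic energy in the gas phase.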